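The question is which bonds of the bridged reactant change on the way to the arene, what the transition state looks like and how high the barrier is.

The forecaster could see the structures, the bonds that change, the level and the medium; it could see no number from the calculation. The reaction as drawn is `N#C[C:11]1=[C:5](C#N)[C@H:7]2[CH2:1][CH2:3][C@@H:10]1[CH:2]=[C:6]2c1cccc(Cl)c1>>N#C[c:11]1[c:5](C#N)[cH:7][c:6](-c2cccc(Cl)c2)[cH:2][cH:10]1.[CH2:1]=[CH2:3]`.

The step drawn here, read from left to right, is a retro-Diels-Alder loss of an alkene from a bicyclooctadiene to an arene.

In the reactant `N#C[C:5]1=[C:11](C#N)[C@H:10]2[CH:2]=[C:6](c3cccc(Cl)c3)[C@@H:7]1[CH2:1][CH2:3]2`, C1 and C3 form a two-carbon bridge between the bridgehead carbons C7 and C10. C11 and C5 are joined by a double bond, and each of them carries a cyano group. C2 and C6 are joined by the other double bond of the ring system. C6 carries the chloroaryl group and stands next to C7. The bonds C7-C1 and C10-C3 break. The six carbons C11, C5, C7, C6, C2 and C10 end up in the ring of `N#Cc1ccc(-c2cccc(Cl)c2)cc1C#N`, and C1 and C3 leave as `C=C`.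

The forecaster reasoned that the new arene ring would make the step strongly exothermic. It concluded that the transition state should be early and should resemble the reactant. The bridge bonds should be stretched at that point and should stop short of being nearly severed. The forecaster mistakenly reasoned that the aryl group on C6 would delocalize the cleavage at neighbouring C7, though a radical or charge at C7 cannot spread into a group on the middle carbon of the allyl unit C7-C6-C2. It expected C7-C1 to be slightly longer than C10-C3 at the transition state. The forecaster argued that the two cyano groups and the chloroaryl group would conjugate with the emerging ring. These groups should reduce the barrier, and the forecaster expected a value below that of an unsubstituted bridged hydrocarbon.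

Now to the calculation, beginning with the geometry of the two bridge bonds. They start from a C7-C1 distance of 1.57 Å at the reactant end of the path and a C10-C3 distance of 1.57 Å. The path crosses a transition state with a single imaginary frequency of 528i cm-1. In the motion of this mode, C7-C1 makes up 52% of the stretching of the two breaking bonds in the imaginary mode, and C10-C3 makes up 48% of the stretching of the two breaking bonds in the imaginary mode.

The bond next to the aryl-bearing carbon comes first, with a C7-C1 distance of 2.10 Å at the transition state. The forecast of 2.26 Å for C7-C1 was 0.16 Å too long. At the other bridgehead the optimised structure has a C10-C3 distance of 2.13 Å. The forecast of 2.20 Å for C10-C3 was 0.07 Å too long, which counts as a hit.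

The next matter is the electronic picture of the same point. By bond order is meant the Wiberg bond order in the IAO basis, by charge the IAO charge, at B3LYP-D3(BJ)/def2-SVP. The bond order of C7-C1 at the transition state, 0.47, and that of C10-C3, 0.44, are about the same. C7-C1 has covered 51% of the way to its product bond order at the transition state, and C10-C3 has covered 54% of the way to its product bond order. The two breaking bonds have made 52% of their change in bond order on average. The blind forecast that the transition state would be early does not hold: the transition state is central. At the transition state, C10-C3 and C7-C1 are about equally far along. Along the path the bonds change in one stage, and along the path C10-C3 and C7-C1 change together.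

The other bonds of the system can be read at the same point. The departing pair of carbons shows a bond order of 1.44 for C3-C1 at the transition state. At the first bridgehead the ring bonds carry a bond order of 1.18 for C7-C5 and a bond order of 1.17 for C7-C6. At the second bridgehead they carry a bond order of 1.18 for C11-C10 and a bond order of 1.23 for C10-C2. The ring double bonds as drawn stand at a bond order of 1.46 for C5-C11 and a bond order of 1.59 for C2-C6.

That leaves the energy. Unless something else is named, an energy here is an electronic energy at ωB97M-V/def2-TZVP on geometries from B3LYP-D3(BJ)/def2-SVP in the gas phase, and a barrier is counted from the minimum at the reactant end of the path. The step comes with a reaction energy in electronic energy between the minima at the two ends of the path at ωB97M-V/def2-TZVP//B3LYP-D3(BJ)/def2-SVP in the gas phase that comes to 3.4 kcal/mol. At this level the step is slightly uphill between these minima, so the forecast that it would be strongly exothermic does not hold. For the climb itself, the calculation gives a barrier in electronic energy above the minimum at the reactant end of the path at ωB97M-V/def2-TZVP//B3LYP-D3(BJ)/def2-SVP in the gas phase that comes to 36.7 kcal/mol. The blind forecast of 31.0 kcal/mol for the barrier in electronic energy above the minimum at the reactant end of the path at ωB97M-V/def2-TZVP//B3LYP-D3(BJ)/def2-SVP in the gas phase was 5.7 kcal/mol too low.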